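Groups at the reacting atoms, straight off the drawing: `O=S(=O)(c1ccccc1)[N:2]=[N+:6]=[N-:9].C=[C:7]=[CH2:8]>>C=[C:7]1[N:2](S(=O)(=O)c2ccccc2)[N:6]=[N:9][CH2:8]1`.

As drawn, from left to right, this step is a 1,3-dipolar cycloaddition of an azide to an alkene.

On the left, the azide is a chain of three nitrogens, N2, N6 and N9, and N2 carries a phenylsulfonyl group: a sulfur with two oxygens and a phenyl ring. N6 is the middle nitrogen, with the formal plus charge, and N9 is the unsubstituted end of the chain, with the formal minus charge. The other molecule is allene, three carbons in a row joined by two double bonds. C7 is the central carbon and has no hydrogen on it; C8 is a methylene end with two hydrogens, and the third carbon, the other methylene end, has no label. Two bonds form: N2-C7, from the nitrogen with the sulfonyl group to the central carbon, and N9-C8, from the unsubstituted end of the chain to a methylene end. C7-C8 drops to a single bond, and N2-N6 drops to a single bond. In the product, C7 is a ring carbon with the unlabelled methylene carbon double-bonded to it outside the ring, which has five atoms as drawn: N2, N6, N9, C8 and C7. The product's N2 is bonded to sulfur, N6 and C7, and the product is drawn with no formal charges.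

Every barrier here is an electronic energy at B3LYP-D3(BJ)/def2-SVP; every structure stays as optimised in the gas phase; a solvent model changes the energy alone; every barrier is taken from the separated molecules.

From a conductor-like polarizable continuum model of acetonitrile to the SMD (solvation model based on density) continuum model of acetonitrile this step's barrier goes from 15.5 kcal/mol to 14.1 kcal/mol: the change of model shifts the barrier by -1.4 kcal/mol.

Taking the 647 counted steps of the class together, the shift of the barrier has -1.4 kcal/mol as its median and -1.7 kcal/mol to -1.0 kcal/mol as the span of eight in ten; this step, itself counted, lies within that span.

When a further step of the class is taken up, the barrier in the SMD model of acetonitrile is estimated as the one in the conductor-like model of acetonitrile less 1.4 kcal/mol; that estimate has a margin of 0.4 kcal/mol, the farthest that the span runs from its median; such a margin leaves each model's own error aside.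

For the step at hand, 15.5 kcal/mol less 1.4 kcal/mol gives 14.1 kcal/mol, the very value computed in the SMD model of acetonitrile, to the tenth; the barrier in the conductor-like model of acetonitrile, left as it is, lies 1.4 kcal/mol from the value computed in the SMD model of acetonitrile.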